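Bonds to make and break in `C[C:6](C(C#N)C#N)([CH3:7])[N+:1](C)(C)[O-:3]>>C[C:6](C(C#N)C#N)=[CH2:7].C[N:1](C)[OH:3]`: H7-O3 has to form, and H7-C7 and C6-N1 have to break. As drawn, from left to right, this step is a Cope elimination. Now the atoms, so I can keep them straight later. The reactant `C[C:6]([CH3:7])(C(C#N)C#N)[N+:1](C)(C)[O-:3]` is an amine oxide. N1 carries the formal positive charge and bears two methyl groups, O3 and C6. O3 carries the formal negative charge and has no other neighbour. C6 has no hydrogen: its four neighbours are N1, C7, a second methyl carbon, and a carbon with one hydrogen and two cyano groups. C7 is a methyl carbon, and H7 is one of its three hydrogens. O3 and H7 start in the same molecule, so the step needs no second partner. Two molecules come out. In `[CH2:7]=[C:6](C)C(C#N)C#N`, C7-C6 rises to a double bond, and C7 is now a methylene end. In `C[N:1](C)[OH:3]`, N1 is neutral and O3 bears the former H7. Electronic energies in the gas phase, barriers from the reactant at its lowest located minimum; both levels on geometries from B3LYP-D3(BJ)/def2-SVP. This step's barrier reads 19.0 kcal/mol at B3LYP-D3(BJ)/def2-SVP and 20.3 kcal/mol at B3LYP-D3(BJ)/def2-TZVP, a move by +1.3 kcal/mol. In its class the 81 steps computed alike have a median move of +2.8 kcal/mol; between +1.5 kcal/mol and +3.7 kcal/mol fall eight of ten moves: this step lies under the lower end of that span. For a next step of this class computed alike, add the class's median to its barrier at B3LYP-D3(BJ)/def2-SVP and allow 1.3 kcal/mol either way for the barrier at B3LYP-D3(BJ)/def2-TZVP: for eight of ten or more of the counted steps the allowance was enough. The bare distance between this step's two barriers is 1.3 kcal/mol; the sum with the median, 21.8 kcal/mol, is 1.5 kcal/mol off, outside the allowance; for this one step adding the median widens the miss. This step does not belong to the 81 steps counted. B3LYP-D3(BJ)/def2-TZVP puts this step's barrier too low: on the same geometries ωB97M-V/def2-TZVP gives 27.7 kcal/mol.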